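`C/[N+:9]([CH2-:6])=[CH:7]/C#N.C[C:8]#[C:2]C(F)(F)F`

Two bonds have to be made: C7-C8 forms and C6-C2 forms. No bond is broken outright, and the remaining changes are changes of bond order within the two partners. The first partner is `C/[N+:9]([CH2-:6])=[CH:7]/C#N`, a three-atom unit C6, N9, C7 in which the methylene carbon C6 carries the formal negative charge, N9 the formal positive charge and a methyl group, and C7 a cyano group. The second partner is the alkyne `C[C:8]#[C:2]C(F)(F)F`, with a methyl group on C8 and a trifluoromethyl group on C2. Joining C7 to C8 and C6 to C2 closes a five-membered ring, `C[N:9]1[CH2:6][C:2](C(F)(F)F)=[C:8](C)[C@H:7]1C#N`. In the product the C8-C2 bond drops to a double bond, the N9-C7 bond drops to a single bond, and the C6-N9 bond is still drawn single. The formal charges are gone, and C7 has become a stereocentre bearing the cyano group next to the methyl-substituted C8.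

The saddle point and the minima on both sides of it were optimised at B3LYP-D3(BJ)/def2-SVP; every other level enters as a single point on those structures. How high is the barrier at the level of the geometries, and how does the number differ when the same structures are evaluated elsewhere? A convention is needed before any energy: what follows is electronic energy at B3LYP-D3(BJ)/def2-SVP in the gas phase wherever nothing else is named, with each barrier counted from the complex of the two partners. For the ring closure the optimisation level yields a 7.2 kcal/mol barrier in electronic energy above the complex of the two partners at B3LYP-D3(BJ)/def2-SVP in the gas phase, and the step ends with a -64.6 kcal/mol reaction energy in electronic energy between the minima at the two ends of the path at B3LYP-D3(BJ)/def2-SVP in the gas phase.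

The related levels come next. The calculation finds a 9.4 kcal/mol barrier in electronic energy above the complex of the two partners at B3LYP/6-31G(d)//B3LYP-D3(BJ)/def2-SVP in the gas phase; set against B3LYP-D3(BJ)/def2-SVP, B3LYP/6-31G(d)//B3LYP-D3(BJ)/def2-SVP raises the barrier, counted from the complex of the two partners, by 2.2 kcal/mol, both in electronic energy in the gas phase. Its reaction energy appears as a -64.4 kcal/mol reaction energy in electronic energy between the minima at the two ends of the path at B3LYP/6-31G(d)//B3LYP-D3(BJ)/def2-SVP in the gas phase. With the triple-zeta basis set the result is a 7.5 kcal/mol barrier in electronic energy above the complex of the two partners at B3LYP-D3(BJ)/def2-TZVP//B3LYP-D3(BJ)/def2-SVP in the gas phase, beside a -59.9 kcal/mol reaction energy in electronic energy between the minima at the two ends of the path at B3LYP-D3(BJ)/def2-TZVP//B3LYP-D3(BJ)/def2-SVP in the gas phase. Set against B3LYP-D3(BJ)/def2-SVP, B3LYP-D3(BJ)/def2-TZVP//B3LYP-D3(BJ)/def2-SVP moves the barrier, counted from the complex of the two partners, by 0.3 kcal/mol, which counts as about the same, both in electronic energy in the gas phase.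

What do the remaining three levels give? The first of them returns a 5.6 kcal/mol barrier in electronic energy above the complex of the two partners at PBE0-D3(BJ)/def2-SVP//B3LYP-D3(BJ)/def2-SVP in the gas phase, and set against B3LYP-D3(BJ)/def2-SVP, PBE0-D3(BJ)/def2-SVP//B3LYP-D3(BJ)/def2-SVP lowers the barrier, counted from the complex of the two partners, by 1.6 kcal/mol, both in electronic energy in the gas phase. Then comes a 7.1 kcal/mol barrier in electronic energy above the complex of the two partners at M06-2X/def2-TZVP//B3LYP-D3(BJ)/def2-SVP in the gas phase, and set against B3LYP-D3(BJ)/def2-SVP, M06-2X/def2-TZVP//B3LYP-D3(BJ)/def2-SVP moves the barrier, counted from the complex of the two partners, by 0.1 kcal/mol, which counts as about the same, both in electronic energy in the gas phase. The list closes with an 8.1 kcal/mol barrier in electronic energy above the complex of the two partners at ωB97X-D/6-311+G(d,p)//B3LYP-D3(BJ)/def2-SVP in the gas phase, and set against B3LYP-D3(BJ)/def2-SVP, ωB97X-D/6-311+G(d,p)//B3LYP-D3(BJ)/def2-SVP moves the barrier, counted from the complex of the two partners, by 0.9 kcal/mol, which counts as about the same, both in electronic energy in the gas phase. Outside that comparison, ωB97M-V/def2-TZVP, which benchmarks usually find more accurate, gives this step a reaction energy of -71.5 kcal/mol on the same geometries.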